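The reaction as drawn is `CC(O)(O)/[N:4]=[CH:7]\O.C[CH3:3]>>CC(O)(O)[NH:4][CH:7](O)[CH2:3]C`, and at its reacting atoms C7 carries a hydroxyl group and one hydrogen, while N4 carries a carbon that bears a methyl group and two hydroxyl groups. The steps of one class all share one pattern of changing bonds between the same elements; in this step a carbon-carbon bond forms, a hydrogen-nitrogen bond forms, a carbon-hydrogen bond breaks and a carbon-nitrogen double bond becomes a single bond; the members are steps that start from two molecules, taken from a public data set and computed anew. Of a structure only the changing bonds, and which of them have an atom in common, decide on membership; 10 non-hydrogen atoms is the largest member's size. The nitrogen-containing molecule has C7 and N4 joined by a double bond, and N4 bears no hydrogen. The other molecule is ethane, made of two methyl groups joined by a single bond; C3 is one of its carbons and H3 is one of the three hydrogens on C3. Neither reactant carries a formal charge. Four atoms take part in the change, C3 and H3 from ethane and C7 and N4 from its partner. The bond C3-H3 breaks. H3 passes to N4 through the new bond N4-H3, and C3 attaches to C7 through the new bond C7-C3, while C7-N4 drops to a single bond. At the saddle point the reacting atoms form a ring of four atoms, running C7, N4, H3, C3. The product is one molecule, in which C7 has gained an ethyl group, attached through C3, and N4 now bears the former H3. Electronic energies in the gas phase, barriers from the separated molecules; both levels on geometries from B3LYP-D3(BJ)/def2-SVP. -4.7 kcal/mol: by so much this step's barrier moves from B3LYP/def2-SVP, 85.7 kcal/mol, to B3LYP-D3(BJ)/def2-SVP, 81.0 kcal/mol. In its class, 76 steps computed alike, the same change comes to -4.4 kcal/mol in the median and to between -6.0 kcal/mol and -3.3 kcal/mol in eight of ten: this step lies inside that span. In eight of ten or more of these steps the class's median, added to the barrier at B3LYP/def2-SVP, gave the barrier at B3LYP-D3(BJ)/def2-SVP to within 1.6 kcal/mol: on a next step of the class computed alike allow for that much. Left as it stands, this step's 85.7 kcal/mol at B3LYP/def2-SVP lies 4.7 kcal/mol from its barrier at B3LYP-D3(BJ)/def2-SVP; once the median is added the distance is 0.3 kcal/mol (the sum: 81.3 kcal/mol): within the allowance. This step belongs to the 76 steps counted.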